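Two bonds are at stake in `Cn1cc[n:9]c1.C1CC[CH:8]([Br:4])CC1>>Cn1cc[n+:9]([CH:8]2CCCCC2)c1.[Br-:4]`: N9-C8 forms and C8-Br4 breaks. On the left, C8 is a ring carbon that carries Br4, and N9 is a ring nitrogen with no substituent. On the right, N9 carries a formal positive charge and Br4 stands alone as an anion.

As drawn, from left to right, this step is a Menshutkin-type alkylation of an azine or azole at nitrogen by an alkyl halide.

One saddle point lies between these two sides. How high is it? Does that height come out as one number, or as several, according to what is counted and from where?

The count needs a convention before it can begin. What follows is electronic energy at ωB97M-V/def2-TZVP on geometries from B3LYP-D3(BJ)/ma-def2-SVP (with p functions on hydrogen) in a conductor-like polarizable continuum model of acetonitrile, with each barrier counted from the separated molecules, wherever nothing else is named; the geometries were optimised in that medium too. On that footing the step carries a barrier of 22.2 kcal/mol in electronic energy above the separated molecules at ωB97M-V/def2-TZVP//B3LYP-D3(BJ)/ma-def2-SVP (with p functions on hydrogen) in a conductor-like polarizable continuum model of acetonitrile.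

What happens once the vibrations of the molecules enter the count? With zero-point energy included, the step shows a barrier of 21.6 kcal/mol in electronic energy with zero-point energy above the separated molecules at ωB97M-V/def2-TZVP//B3LYP-D3(BJ)/ma-def2-SVP (with p functions on hydrogen) in a conductor-like polarizable continuum model of acetonitrile. Thermal terms come next, and the calculation places the step at a barrier of 22.3 kcal/mol in enthalpy above the separated molecules at ωB97M-V/def2-TZVP//B3LYP-D3(BJ)/ma-def2-SVP (with p functions on hydrogen) in a conductor-like polarizable continuum model of acetonitrile.

The quantity that enters the rate constant in transition-state theory is the work needed, at fixed temperature and pressure, to carry the reference state from which the count starts up to the transition state. For this quantity the step has a barrier of 31.4 kcal/mol in free energy (harmonic, 1 atm) above the separated molecules at ωB97M-V/def2-TZVP//B3LYP-D3(BJ)/ma-def2-SVP (with p functions on hydrogen) in a conductor-like polarizable continuum model of acetonitrile.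

Two choices remain inside the free energy. What does the treatment of the low modes do? The step then comes out with a barrier of 33.4 kcal/mol in free energy (low modes after Grimme, 1 atm) above the separated molecules at ωB97M-V/def2-TZVP//B3LYP-D3(BJ)/ma-def2-SVP (with p functions on hydrogen) in a conductor-like polarizable continuum model of acetonitrile. And the standard state? The harmonic treatment now gives a barrier of 29.5 kcal/mol in free energy (harmonic, 1 M) above the separated molecules at ωB97M-V/def2-TZVP//B3LYP-D3(BJ)/ma-def2-SVP (with p functions on hydrogen) in a conductor-like polarizable continuum model of acetonitrile. Combining this standard state with the other treatment of the low modes gives a barrier of 31.5 kcal/mol in free energy (low modes after Grimme, 1 M) above the separated molecules at ωB97M-V/def2-TZVP//B3LYP-D3(BJ)/ma-def2-SVP (with p functions on hydrogen) in a conductor-like polarizable continuum model of acetonitrile.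

From where is the climb counted? Taking the complex of the two partners as the zero, the same saddle point stands at a barrier of 19.8 kcal/mol in electronic energy above the complex of the two partners at ωB97M-V/def2-TZVP//B3LYP-D3(BJ)/ma-def2-SVP (with p functions on hydrogen) in a conductor-like polarizable continuum model of acetonitrile. The free energy from this zero comes to a barrier of 19.8 kcal/mol in free energy (harmonic, 1 M) above the complex of the two partners at ωB97M-V/def2-TZVP//B3LYP-D3(BJ)/ma-def2-SVP (with p functions on hydrogen) in a conductor-like polarizable continuum model of acetonitrile. Counted from the complex of the two partners the barrier in electronic energy at B3LYP-D3(BJ)/ma-def2-SVP (with p functions on hydrogen) in a conductor-like polarizable continuum model of acetonitrile is 1.6 kcal/mol lower than counted from the separated molecules. One caution: in a basis of this size each partner borrows the other's basis functions once the two are close, which lowers the complex and the transition state by a few kcal/mol against the separated molecules (basis-set superposition).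

Where does the step lead?

The step has a -24.3 kcal/mol reaction energy in electronic energy between the minima at the two ends of the path at ωB97M-V/def2-TZVP//B3LYP-D3(BJ)/ma-def2-SVP (with p functions on hydrogen) in a conductor-like polarizable continuum model of acetonitrile.

The step shows a -27.6 kcal/mol reaction energy in electronic energy between the minima at the two ends of the path at B3LYP-D3(BJ)/ma-def2-SVP (with p functions on hydrogen) in a conductor-like polarizable continuum model of acetonitrile.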